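`[C-:5]#[O+:8].C[O:9][C:7](=O)C#N`

Both esters carry a methoxy group, through O9, and a carbonyl oxygen on C7; they differ in the third group on that carbon. In `C[O:9][C:7](=O)C#N` it is a cyano group, and in `C[O:9][C:7](=O)ON` it is an aminooxy group, bound to C7 through its oxygen. The partner is `[C-:5]#[O+:8]`, whose carbon is C5 and whose oxygen is O8. As drawn, C7-C5 and C5-O9 form and C7-O9 breaks, which moves the methoxy group from C7 onto C5 and leaves the carbonyl at C7 in place. The varied group stands directly on an atom that gains one bond and loses another, and nothing else differs between the two members.

The forecaster reasoned that the oxygen of the aminooxy group would donate its lone pairs into the carbonyl, and that this donation would deaden C7 toward attack by C5. It reasoned that the cyano group would pull density out of C7 and leave that carbon more open to attack. It also expected the migration of O9 onto C5 to be easier in the cyano member. The forecaster concluded that the cyano member would have the lower barrier, and it judged that donation set against withdrawal at the attacked atom should keep the two members clearly apart.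

What follows is electronic energy at ωB97M-V/def2-TZVP on geometries from B3LYP-D3(BJ)/def2-SVP in the gas phase wherever nothing else is named, with each barrier counted from the complex of the two partners. The blind forecast that the cyano member would have the lower barrier does not hold: the barrier in electronic energy above the complex of the two partners at ωB97M-V/def2-TZVP//B3LYP-D3(BJ)/def2-SVP in the gas phase for the cyano member, 60.5 kcal/mol, is higher than that for the aminooxy member, 52.7 kcal/mol. As to the size of the gap, the blind forecast of 5.0 kcal/mol for the gap by which the cyano member would lie below the other, both barriers taken in electronic energy above the complex of the two partners at ωB97M-V/def2-TZVP//B3LYP-D3(BJ)/def2-SVP in the gas phase, came out 12.8 kcal/mol too large. Read from one member to the other, the barrier in electronic energy above the complex of the two partners at ωB97M-V/def2-TZVP//B3LYP-D3(BJ)/def2-SVP in the gas phase of the aminooxy member lies 7.8 kcal/mol below that of the cyano member.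

The inquiry at the saddle point begins at C7, where the varied group stands. The breaking bond at that carbon is C7-O9. For that bond, C7-O9 at the transition state of the cyano member, 1.66 Å, is shorter than that bond at the transition state of the aminooxy member, 1.71 Å. Then comes the forming bond at the same carbon: the cyano member shows a C7-C5 distance of 1.59 Å at the transition state of the cyano member, and the aminooxy member shows a C7-C5 distance of 1.56 Å at the transition state of the aminooxy member.

How the three bonds stand within each member is a question of progress. The bond orders are of Wiberg's kind, in the IAO basis, at B3LYP-D3(BJ)/def2-SVP. At the transition state of the cyano member, C7-C5 is further along than C7-O9, and C7-O9 is further along than C5-O9 at the transition state of the cyano member. Turning to the second member, C7-C5 is further along than C7-O9 at the transition state of the aminooxy member, and at the transition state of the aminooxy member, C7-O9 is further along than C5-O9. Looking at the three bonds as a set, the two members are about the same in the mean share of their change in bond order that the three forming and breaking bonds have made and the synchronicity, all at the transition state. On the position of the saddle point along the path, the transition state is central in both members. Where the step ends is a separate matter: the reaction energy in electronic energy between the minima at the two ends of the path at ωB97M-V/def2-TZVP//B3LYP-D3(BJ)/def2-SVP in the gas phase for the aminooxy member, -3.0 kcal/mol, is lower than that for the cyano member, 11.0 kcal/mol.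

The one bond still to take up is C5-O9, which joins O9 to the carbon of the partner. C5-O9 at the transition state of the cyano member, 1.86 Å, is shorter than that bond at the transition state of the aminooxy member, 1.93 Å. And the distances at the transition state, set beside the barrier?

In this pair the lower barrier in electronic energy above the complex of the two partners at ωB97M-V/def2-TZVP//B3LYP-D3(BJ)/def2-SVP in the gas phase goes with the longer C5-O9 distance at the transition state.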